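`C[S@@:2](=[O:7])[CH2:9][CH2:4]c1ccco1>>C[S:2][OH:7].c1coc([CH:4]=[CH2:9])c1`

`C[S@@:2](=[O:7])[CH2:9][CH2:4]C=O>>C[S:2][OH:7].O=C[CH:4]=[CH2:9]`

The two reactions drawn here belong to one class: read from left to right, each is a sulfoxide syn elimination.

One group separates the two structures: C4 carries a furan ring in the 2-furyl member and a formyl group in the formyl member. The rest of the two reactants is drawn alike. S2 bears a methyl group, O7 and C9, and the chain continues from the methylene carbon C9 to C4, which bears H4 and a second hydrogen besides the varied group. The furan ring has five atoms, four carbons and one oxygen, and it is attached through the carbon next to that oxygen. The formyl group is attached through its carbon, which bears a hydrogen and a doubly bonded oxygen.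

In both members, H4-O7 forms while H4-C4 breaks, and C9-S2 breaks in the same step. C4-C9 rises to a double bond, and S2-O7 drops to a single bond. The varied group therefore stands directly on an atom that gives up a bond, and none of its own bonds is among those that change. Each reaction has two products. One is common to both members: methanesulfenic acid, in which S2 bears the methyl group and O7, and O7 bears the former H4. The other is an alkene with C9 as its methylene end: a vinyl group on the furan ring for the 2-furyl member, and acrolein for the formyl member.

Which barrier is the lower is said only for gaps over 1.0 kcal/mol; the zero of both barriers is the reactant at its lowest located minimum; no structure is optimised anew in the solvent model: the geometries are the gas-phase ones; electronic energy and the level B3LYP-D3(BJ)/def2-SVP hold for every barrier here.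

The 2-furyl member comes to a barrier of 19.3 kcal/mol in the gas phase, the formyl member to one of 13.7 kcal/mol; the formyl member's is the lower by 5.6 kcal/mol.

The barriers in a conductor-like polarizable continuum model of acetonitrile are 22.6 kcal/mol for the 2-furyl member and 15.5 kcal/mol for the formyl member: the two lie 7.1 kcal/mol apart, and the formyl member has the lower barrier.

The change from the gas phase to the conductor-like model of acetonitrile moves the 2-furyl member's barrier by +3.3 kcal/mol and the formyl member's by +1.8 kcal/mol; the formyl member's barrier less the 2-furyl member's makes a gap of -5.6 kcal/mol before the change and of -7.1 kcal/mol after, a move of 1.5 kcal/mol.

Across 74 counted pairs of 69 reactions in this class, a gap moves by 0.5 kcal/mol in the median where a barrier moves by 1.8 kcal/mol (sizes alone), and by 1.5 kcal/mol or less in eight pairs of ten; of the 59 pairs whose gap is called in the gas phase, the order is kept in the conductor-like model of acetonitrile by 53, turned round by 2 and too close to call for 4; this pair is among those counted.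

With a further pair of the class in view, the gap in the conductor-like model of acetonitrile is usually found within 1.5 kcal/mol of the gap in the gas phase; against a gap's 0.5 kcal/mol, a barrier's own median move is 1.8 kcal/mol: twice as much or more; these numbers are on the change of medium alone, not on how true the continuum model is.

For this pair the gap's move is 1.5 kcal/mol: within the 1.5 kcal/mol of eight in ten; the pair's order holds: the formyl member has the lower barrier in the gas phase and in the conductor-like model of acetonitrile.

How often such an estimate holds was counted on some computed cases of the class; for further cases it may hold less often.

The def2-SVP basis is too small for the bonds of oxidised sulfur. B3LYP-D3(BJ)/def2-SVP puts the gas-phase barriers too low: on the same geometries ωB97M-V/def2-TZVP gives 32.0 kcal/mol for the 2-furyl member and 22.2 kcal/mol for the formyl member.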